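A: Look at the drawn structures. In `C#[C:3][C:2]#[N:4]` the carbon C3 is one end of a terminal ethynyl group, and it carries the cyano group through C2. N4 sits at the outer end, bonded to C2 alone.

B: And in `C#[C:3][N+:4]#[C-:2]` the same ethynyl carbon is attached to N4, which now bears a formal positive charge. C2 has become the terminal atom with a formal negative charge.

A: So the two-atom unit turns round on C3. C3-C2 breaks. C3-N4 forms. No other atom changes partners, and the ethynyl group stays as drawn.

B: What does the saddle point look like?

A: There the reacting atoms C3, C2 and N4 form a ring of three atoms.

B: Where were the geometries found?

A: The saddle point and the minima on both sides were optimised at B3LYP-D3(BJ)/def2-SVP. The other levels are single points on those geometries.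

B: Then my questions are these. How high is the barrier at the geometries' own level? What does the same functional give when the dispersion term is left out? What does the other functional give with its own basis set?

A: The convention comes before any value: barriers are counted from the minimum at the reactant end of the path; unless something else is named they are given in electronic energy, in the gas phase, at B3LYP-D3(BJ)/def2-SVP.

B: Go on, the barriers in that order of levels.

A: For the turn of the cyano unit the calculation gives a barrier of 66.8 kcal/mol in electronic energy above the minimum at the reactant end of the path at B3LYP-D3(BJ)/def2-SVP in the gas phase.

B: And when the dispersion term is left out?

A: Then the calculation gives a barrier of 66.9 kcal/mol in electronic energy above the minimum at the reactant end of the path at B3LYP/def2-SVP//B3LYP-D3(BJ)/def2-SVP in the gas phase.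

B: And the other functional?

A: There the calculation gives a barrier of 62.7 kcal/mol in electronic energy above the minimum at the reactant end of the path at M06-2X/def2-TZVP//B3LYP-D3(BJ)/def2-SVP in the gas phase.

B: Now the energy between the two ends of the path, level by level.

A: At the geometries' own level the calculation gives a reaction energy of 23.8 kcal/mol in electronic energy between the minima at the two ends of the path at B3LYP-D3(BJ)/def2-SVP in the gas phase. The single point with the plain functional gives a reaction energy of 23.9 kcal/mol in electronic energy between the minima at the two ends of the path at B3LYP/def2-SVP//B3LYP-D3(BJ)/def2-SVP in the gas phase. The single point with the other functional gives a reaction energy of 23.0 kcal/mol in electronic energy between the minima at the two ends of the path at M06-2X/def2-TZVP//B3LYP-D3(BJ)/def2-SVP in the gas phase.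

B: Now the shifts of the barrier against the geometries' own level. What does the dispersion term do?

A: According to the calculation, at B3LYP-D3(BJ)/def2-SVP, in electronic energy, the D3(BJ) dispersion term moves the barrier, counted from the minimum at the reactant end of the path, by 0.1 kcal/mol, which counts as about the same.

B: And the change of functional and basis set?

A: According to the calculation, going from B3LYP-D3(BJ)/def2-SVP to M06-2X/def2-TZVP//B3LYP-D3(BJ)/def2-SVP, in electronic energy in the gas phase, lowers the barrier, counted from the minimum at the reactant end of the path, by 4.1 kcal/mol.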